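`N/[N:1]=[CH:3]\N.C=[CH:6][NH:5]N`

How high is the barrier when the vinyl group moves from N5 onto N1, and what does the transition state look like?

The forecaster pictured N1 reaching for C6 in one motion with N5 swinging from C6 onto C3. Before we follow that thought further, let us look at what is drawn. Partner A is `N/[CH:3]=[N:1]\N`, which bears N1 and C3, and partner B is `C=[CH:6][NH:5]N`, which bears N5 and C6. In partner A, N1 and C3 each carry an amino group, and in partner B, N5 carries a terminal amino group while C6 keeps its double bond to the methylene end. Two bonds form, N5-C3 and C6-N1, while the N5-C6 bond breaks and C3-N1 drops to a single bond. The reacting atoms form a ring of four atoms at the transition state. In the product, N1 holds C6, C3 and its amino group, and C3 holds N1, N5 and an amino group.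

Now back to the forecaster's reasoning, one step at a time. The forecaster reasoned that a ring of four atoms gets poor help from orbital overlap. It mistakenly thought that the amino nitrogen next to C3 should make C3 a little more willing to accept N5, when in fact that nitrogen is a π donor and makes C3 less electrophilic. It also wrongly thought that the terminal methylene should keep C6 electron rich for the approach of N1, whereas donation from N5 makes the methylene carbon, not C6, the electron-rich end. Those supposed aids were expected to trim the barrier somewhat, but three bonds changing at once in so tight a ring should still set its height. The forecaster judged the exchange to be roughly thermoneutral from a count of the bonds on each side, and it concluded that the transition state should be central. It reasoned that N1 should be the better nucleophile, and it expected C6-N1 to be the shorter forming bond with N5-C3 a little longer.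

Now we can turn to the calculation, and a word on its conventions comes in handy: energies are given in electronic energy at B3LYP-D3(BJ)/def2-SVP in the gas phase, unless something else is named, and a barrier is counted from the complex of the two partners. For this step the calculation gives a barrier in electronic energy above the complex of the two partners at B3LYP-D3(BJ)/def2-SVP in the gas phase that comes to 62.8 kcal/mol. The blind forecast of 39.0 kcal/mol for the barrier in electronic energy above the complex of the two partners at B3LYP-D3(BJ)/def2-SVP in the gas phase came out 23.8 kcal/mol too low.

What does it cost the two partners to take their shapes at the saddle point? The electronic distortion energy of partner B at B3LYP-D3(BJ)/def2-SVP in the gas phase, 34.3 kcal/mol, is larger than that of partner A, 31.9 kcal/mol. Once the distorted partners meet, the calculation reports an electronic interaction energy of -11.2 kcal/mol between the two distorted partners at the transition state at B3LYP-D3(BJ)/def2-SVP in the gas phase. Looking from one end of the path to the other, the step has a reaction energy of -0.7 kcal/mol in electronic energy between the minima at the two ends of the path at B3LYP-D3(BJ)/def2-SVP in the gas phase.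

Let us go on to the geometry, one bond at a time. The optimised structure has N5-C3 measuring 1.60 Å at the transition state. The forecast of 2.05 Å for N5-C3 came out 0.45 Å too long. For the other new bond the optimised structure has C6-N1 measuring 1.82 Å. The forecast of 1.95 Å for C6-N1 came out 0.13 Å too long, which counts as a hit. Setting the two side by side, N5-C3 at the transition state, 1.60 Å, is shorter than C6-N1, 1.82 Å. The forecast that C6-N1 would be the shorter forming bond did not hold. The bond that breaks starts from N5-C6 measuring 1.38 Å at the reactant end of the path and stands at N5-C6 measuring 1.54 Å at the transition state.

That leaves the look of the transition state, and bond orders are the tool for it. A note on terms: the bond orders are of Wiberg's kind, in the IAO basis and the charges are IAO charges. N5-C3 has made 74% of its change in bond order at the transition state, while C6-N1 has made 47% of its change in bond order. N5-C6 has made 29% of its change in bond order. Along the path N5-C3 changes before N5-C6. On average the three forming and breaking bonds stand at 50% of their change in bond order at the transition state. Concerning the place of the saddle point on the path, the blind forecast that the transition state would be central holds: the transition state is central.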